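For the step `O=C(C(F)(F)F)[C:5]1=[C:4](c2ccccc2)[O:7][C:9](=[O:10])[C:8]1=[O:1]>>[O+:10]#[C-:9].O=C(C(F)(F)F)[C:5]([C:4](c1ccccc1)=[O:7])=[C:8]=[O:1]`, how far along its path does the saddle point lie, how does that go with the reaction energy, and does this step go with its class?

Read off the drawn reactant `O=C(C(F)(F)F)[C:5]1=[C:4](c2ccccc2)[O:7][C:9](=[O:10])[C:8]1=[O:1]`, C5 bears a trifluoroacetyl group, a carbonyl carbon joined to a carbon with three fluorine atoms, and C4 bears a phenyl group. C5 and C4 are joined by a double bond, and O7 sits on C4. C8 stands next to C5 and carries O1 as a ketone oxygen. C9 stands next to both C8 and O7 and carries O10. The reactant is a five-membered ring of four carbons and one oxygen. On the product side stand `[O+:10]#[C-:9]` and `O=C(C(F)(F)F)[C:5]([C:4](c1ccccc1)=[O:7])=[C:8]=[O:1]`.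

As drawn, from left to right, this step is a loss of carbon monoxide from a furan-2,3-dione to an alpha-oxoketene.

Two bonds of the ring break, O7-C9 and C9-C8, and both of them end on C9: the same carbon is cut from O7 on one side and from C8 on the other. No bond forms between atoms that were apart in the reactant. C9 leaves with O10 as the diatomic product `[C-:9]#[O+:10]`, in which C9-O10 rises to a triple bond. O7 stays on C4, and O7-C4 rises to a double bond. C5-C4 drops to a single bond, and C8-C5 rises to a double bond. Read across the arrow, C4 goes from a ring carbon in a carbon-carbon double bond to a ketone carbon between the phenyl group and C5, which makes C4 and its phenyl group a benzoyl group. C8 goes from a ring ketone carbon bonded to C5 and C9 to the ketene carbon bonded to C5 and O1. C5 ends up carrying the trifluoroacetyl group, the benzoyl group and the ketene unit. The phenyl group and the trifluoroacetyl group stay where they are drawn, and neither holds a bond that changes. One ring molecule becomes two molecules, and the larger of them, `O=C=C(C(=O)c1ccccc1)C(=O)C(F)(F)F`, is an open chain.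

Energies are electronic, at B3LYP-D3(BJ)/def2-SVP in the gas phase, counted from the minimum at the reactant end of the path; how far a bond has come means the share made of its change in Wiberg bond order between the path's two ends. This step's barrier is 30.4 kcal/mol and its reaction energy +17.5 kcal/mol. The saddle point has O7-C9 at 2.10 Å (bond order 0.22) and C9-C8 at 2.07 Å (bond order 0.36). On the mean the two breaking bonds have come 68% of their way at the saddle point; the 158 steps of its class computed alike show a median of 69%, eight of ten between 65% and 74%: this step lies inside that span. Cut in two at their median reaction energy, +18.8 kcal/mol, these steps part so: the less uphill half has its saddle points at a median of 67%, the other half at 72%: in this class the bonds have come less far at the saddle points of the less uphill steps; this step is of the less uphill half. Three classes computed alike, in the order of their median reaction energies, each with that median and with the median of how far the bonds have come at its saddle points: 223 steps of the kind a 1,3-dipolar cycloaddition of a nitrone to an alkyne: -43.3 kcal/mol, 31%; 142 steps of the kind a loss of carbon dioxide from a beta-lactone ([2+2] cycloreversion to an alkene): -14.7 kcal/mol, 59%; this step's own class, 158 steps: +18.8 kcal/mol, 69%. Over the steps of this step's class the bond in O7-C9's place is the further along at the saddle point in 78 of every 100, the one in C9-C8's place in 0; in 22 the two are level or no call can be made; in this step O7-C9 is the further along. With the geometries unchanged, a better level, ωB97M-V/def2-TZVP, gives this step a reaction energy of +8.5 kcal/mol. At ωB97M-V/def2-TZVP the median reaction energy for this step's class would be about +12 kcal/mol in place of +18.8 kcal/mol.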